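`N#Cc1cc[c:3]([N+:9]#[C-:6])cc1`

The ring carbon C3 carries an isocyano group, attached through N9, and N9 is triply bonded to the terminal atom C6. As drawn, N9 bears a formal positive charge and C6 a formal negative one. The ring position para to C3 carries a cyano group, and the two ring carbons next to C3 each carry a hydrogen. In the step `N#Cc1cc[c:3]([N+:9]#[C-:6])cc1>>N#Cc1cc[c:3]([C:6]#[N:9])cc1`, the reactant `[C-:6]#[N+:9][c:3]1ccc(C#N)cc1` becomes `N#Cc1cc[c:3]([C:6]#[N:9])cc1`: C3-C6 forms and C3-N9 breaks. The atoms stay the same, the formal charges disappear from the drawing, and a carbon-nitrogen triple bond stands in both structures, so the product holds two identical cyano groups on the ring.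

How high is the saddle point that separates these two structures? Once a height is named, to what kind of energy does it belong, and which way does the number move from one kind to the next? Throughout, energies are given in electronic energy at ωB97M-V/def2-TZVP//B3LYP-D3(BJ)/def2-SVP in the gas phase, unless something else is named, and a barrier is counted from the reactant at its lowest located minimum. For the bare electronic energy, the calculation finds a 37.4 kcal/mol barrier in electronic energy above the reactant at its lowest located minimum at ωB97M-V/def2-TZVP//B3LYP-D3(BJ)/def2-SVP in the gas phase.

This number opens a sequence of kinds of energy for one and the same saddle point. The first stop is zero-point energy, which brings a 35.8 kcal/mol barrier in electronic energy with zero-point energy above the reactant at its lowest located minimum at ωB97M-V/def2-TZVP//B3LYP-D3(BJ)/def2-SVP in the gas phase. Going from electronic energy to electronic energy with zero-point energy at B3LYP-D3(BJ)/def2-SVP in the gas phase lowers the barrier, counted from the reactant at its lowest located minimum, by 1.6 kcal/mol.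

Enthalpy is the next stop. The enthalpy of activation is the enthalpy of the saddle point minus the enthalpy of the reactant at a stated temperature. For this rearrangement its value is a 35.7 kcal/mol barrier in enthalpy above the reactant at its lowest located minimum at ωB97M-V/def2-TZVP//B3LYP-D3(BJ)/def2-SVP in the gas phase. Going from electronic energy to enthalpy at B3LYP-D3(BJ)/def2-SVP in the gas phase lowers the barrier, counted from the reactant at its lowest located minimum, by 1.8 kcal/mol.

Free energy comes next, taken at the start with every mode harmonic. The computed value is a 35.6 kcal/mol barrier in free energy (harmonic, 1 atm) above the reactant at its lowest located minimum at ωB97M-V/def2-TZVP//B3LYP-D3(BJ)/def2-SVP in the gas phase. Going from electronic energy to free energy (harmonic, 1 atm) at B3LYP-D3(BJ)/def2-SVP in the gas phase lowers the barrier, counted from the reactant at its lowest located minimum, by 1.8 kcal/mol. The standard state enters at this stop as well, and the molar standard state with harmonic modes yields a 35.6 kcal/mol barrier in free energy (harmonic, 1 M) above the reactant at its lowest located minimum at ωB97M-V/def2-TZVP//B3LYP-D3(BJ)/def2-SVP in the gas phase.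

The treatment of the low modes is the remaining choice. Handled after Grimme, on the pressure standard state, they give a 35.5 kcal/mol barrier in free energy (low modes after Grimme, 1 atm) above the reactant at its lowest located minimum at ωB97M-V/def2-TZVP//B3LYP-D3(BJ)/def2-SVP in the gas phase. Going from electronic energy to free energy (low modes after Grimme, 1 atm) at B3LYP-D3(BJ)/def2-SVP in the gas phase lowers the barrier, counted from the reactant at its lowest located minimum, by 1.9 kcal/mol. On the molar standard state, the same handling of the low modes arrives at a 35.5 kcal/mol barrier in free energy (low modes after Grimme, 1 M) above the reactant at its lowest located minimum at ωB97M-V/def2-TZVP//B3LYP-D3(BJ)/def2-SVP in the gas phase.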